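How far along its path does the saddle point of this step lie, and where does that stand among steps of its kind?

Let us begin at the reactant end of the path, before any bond has started to change, with the reaction as drawn: `N#Cc1cccc([C@@:9]23[CH:1]=[CH:5][C@@H:4]([CH:11]=[CH:8]2)[CH2:7][CH2:10]3)c1>>N#Cc1cccc(-[c:9]2[cH:1][cH:5][cH:4][cH:11][cH:8]2)c1.[CH2:7]=[CH2:10]`.

As drawn, from left to right, this step is a retro-Diels-Alder loss of an alkene from a bicyclooctadiene to an arene.

Take the reactant `N#Cc1cccc([C@:9]23[CH:8]=[CH:11][C@H:4]([CH:5]=[CH:1]2)[CH2:7][CH2:10]3)c1` atom by atom. It is a cage of eight ring carbons with two bridgehead atoms, C9 and C4, and three bridges run between them. One bridge is the pair C1 and C5, joined by a double bond, with C1 on C9 and C5 on C4. The second is the pair C8 and C11, also joined by a double bond, with C8 on C9 and C11 on C4. The third is the saturated pair C10 and C7, with C10 on C9 and C7 on C4. Any two bridges close a six-membered ring with the bridgeheads.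

Now the groups on these atoms. Bridgehead C9 carries no hydrogen: its fourth bond goes to a phenyl ring, and that ring bears a cyano group meta to the point of attachment. Bridgehead C4 carries one hydrogen. The alkene carbons C1, C5, C8 and C11 carry one hydrogen each, and C7 and C10 are plain methylene groups.

Read the change across the arrow. Two bonds break: C9-C10 and C4-C7. These are the two links that tie the saturated bridge to the bridgeheads. Released, C7 and C10 leave as ethylene, `[CH2:7]=[CH2:10]`, and C7-C10 rises to a double bond. The remaining six atoms, C9, C1, C5, C4, C11 and C8, make up a benzene ring in `N#Cc1cccc(-[c:9]2[cH:1][cH:5][cH:4][cH:11][cH:8]2)c1`, a biphenyl with the cyano group still meta. In that ring C9-C1, C9-C8, C5-C4 and C4-C11 gain double-bond character, whereas C1-C5 and C11-C8, the drawn double bonds of the reactant, become ring bonds of the arene. The aryl group stays on C9 and the hydrogen stays on C4.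

So the question comes down to the two breaking bonds: how far have C9-C10 and C4-C7 come when the path stands at its saddle point?

At B3LYP-D3(BJ)/def2-SVP in the gas phase: electronic energies, counted from the minimum at the reactant end of the path; a bond's progress is the share made of its change in Wiberg bond order between the path's two ends. The step has a barrier of 25.6 kcal/mol and a reaction energy of -12.3 kcal/mol. At the saddle point C9-C10 measures 2.16 Å (bond order 0.44) and C4-C7 measures 2.02 Å (bond order 0.52). On the mean the two breaking bonds have come 49% of their way at the saddle point; the 43 steps of its class computed alike show a median of 50%, eight of ten between 49% and 50%: this step lies at the lower edge of that span, within a point of its end. Cut in two at their median reaction energy, -10.3 kcal/mol, these steps stand so: the more downhill half has its saddle points at a median of 49%, the other half at 50%: within a point of each other: in this class the two halves do not part; this step is of the more downhill half. Three classes computed alike, in the order of their median reaction energies, each with that median and with the median of how far the bonds have come at its saddle points: an allylboration of an aldehyde, 67 steps: -36.4 kcal/mol, 38%; this step's class, 43 steps: -10.3 kcal/mol, 50%; a loss of carbon dioxide from a 1,3,4-oxathiazol-2-one to a nitrile sulfide, 44 steps: +8.6 kcal/mol, 62%. On a next step of this step's class allow for one point to either side of the class's median: eight of ten or more of its steps lie within that. On the same geometries the more reliable ωB97M-V/def2-TZVP gives this step a barrier of 32.9 kcal/mol and a reaction energy of -6.4 kcal/mol. At ωB97M-V/def2-TZVP the median reaction energy for this step's class would be about -5 kcal/mol in place of -10.3 kcal/mol. At ωB97M-V/def2-TZVP the median reaction energy for the loss of carbon dioxide from a 1,3,4-oxathiazol-2-one to a nitrile sulfide would be about +18 kcal/mol in place of +8.6 kcal/mol.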